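I start with what the forecaster could see. It saw the drawn structures, the list of bonds that change, the method and the medium. It saw no number of the calculation. I put myself in the same seat.

The reactant is `NC1OCC1O`, with labels `N[CH:9]1[O:6][CH2:5][CH:2]1O`. It is a ring of four atoms: C9, O6, C5 and C2. C9 bears the amino group. C2 bears the hydroxyl group. C5 is a methylene end. The products are `N/[CH:9]=[CH:2]\O` and `[CH2:5]=[O:6]`. So the ring splits into two pieces. C2-C5 breaks. C9-O6 breaks. C9-C2 rises to a double bond, and C5-O6 rises to a double bond. That much is bookkeeping.

Now the reasoning of the forecast. The forecaster reasoned that a four-membered ring could not let go of both bonds evenly. It expected one bond to run on while the other hung back. The forecaster argued that the amino group on C9 should support positive character growing there. It thought that O6 could carry the matching negative character on its way to a carbonyl oxygen. The forecaster concluded that the carbon-oxygen bond would be the longer of the two partial bonds. The hydroxyl group on C2 was thought to help the carbon-carbon bond only weakly, so the forecaster expected that bond to be stretched too, though less. On the height, the forecaster reasoned that the parent ring would be costly to open. It expected the two substituents and the conjugated product to take that cost down. On the position, it guessed a transition state midway along the path.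

I move on to the calculation. I take geometry before energy. The ring at the start has a C2-C5 distance of 1.54 Å at the reactant end of the path and a C9-O6 distance of 1.47 Å. At the saddle point the reacting atoms form a ring of four atoms. The carbon-carbon side comes with a C2-C5 distance of 1.65 Å at the transition state. On that length, the forecast of 1.95 Å for C2-C5 came out 0.30 Å too long. I go across the ring. The optimised structure has a C9-O6 distance of 2.46 Å. The forecast of 2.15 Å for C9-O6 came out 0.31 Å too short.

Lengths are one measure. I want a second one. A word on terms: by bond order is meant the Wiberg bond order in the IAO basis, by charge the IAO charge, at B3LYP-D3(BJ)/def2-SVP. With that fixed, the bond order of C2-C5 at the transition state, 0.77, is larger than that of C9-O6, 0.17. As shares of the way, C2-C5 has covered 21% of the way to its product bond order at the transition state, and C9-O6 has covered 82% of the way to its product bond order. How does the sequence look along the whole path? Along the path C2-C5 lags behind C9-O6, and the path runs in one stage. The oxygen is the atom I check for charge. I find O6 with a charge of -0.46 e at the reactant end of the path and O6 with a charge of -0.69 e at the transition state.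

Where does the saddle point sit? On average the two breaking bonds stand at 51% of their change in bond order. As to its place on the path, the blind forecast that the transition state would be central holds: the transition state is central.

Only the energy is left. The convention comes before the number: what follows is electronic energy at M06-2X/def2-TZVP on geometries from B3LYP-D3(BJ)/def2-SVP in the gas phase wherever nothing else is named, with each barrier counted from the minimum at the reactant end of the path. The two ends of the path are separated by a 10.8 kcal/mol reaction energy in electronic energy between the minima at the two ends of the path at M06-2X/def2-TZVP//B3LYP-D3(BJ)/def2-SVP in the gas phase. How high is the climb? The calculation finds a barrier in electronic energy above the minimum at the reactant end of the path at M06-2X/def2-TZVP//B3LYP-D3(BJ)/def2-SVP in the gas phase that comes to 41.6 kcal/mol. For the height, the blind forecast of 45.0 kcal/mol for the barrier in electronic energy above the minimum at the reactant end of the path at M06-2X/def2-TZVP//B3LYP-D3(BJ)/def2-SVP in the gas phase came out 3.4 kcal/mol too high.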